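The bonds at issue in `COc1cccc([C@H:2]2[CH:4]=[C:3](C(F)(F)F)[O:8]2)c1>>COc1cccc(/[CH:2]=[CH:4]/[C:3](C(F)(F)F)=[O:8])c1` include O8-C2, O8-C3, C3-C4 and C2-C4. As drawn, from left to right, this step is a four-electron ring opening of a 2H-oxete. The reactant is a four-membered ring of one oxygen and three carbons, with one carbon-carbon double bond in it. Going round that ring, O8 is bonded to C2, C2 to C4, C4 to C3, and C3 back to O8. C2 is the saturated ring carbon, and as drawn it is a stereocentre with four different partners: O8, C4, one hydrogen, and a phenyl ring that has a methoxy group meta to the point of attachment. C4 carries one hydrogen. C3 carries the trifluoromethyl group and is doubly bonded to C4, which makes it the enol ether carbon of the ring, singly bonded to O8. The product is an open-chain enone, with the aryl ring at one end of a carbon-carbon double bond and a trifluoromethyl ketone at the other. No pair of atoms is bonded in the product that is unbonded in the reactant. O8-C2 breaks, and in the product O8 is bonded to C3 alone. O8-C3 rises to a double bond, the carbonyl group of the ketone. C3-C4 drops to a single bond. C4-C2 rises to a double bond, drawn with the E configuration, the aryl ring on C2 and the carbonyl carbon C3 on C4. The product has no stereocentre. Only the level of the energy changes: the geometries are those of B3LYP-D3(BJ)/def2-SVP; a reaction energy is the difference between the reactant and the product, each at its lowest located minimum; the comparison is of electronic energies in the gas phase. At B3LYP-D3(BJ)/def2-SVP this step's reaction energy is -32.8 kcal/mol; at B3LYP-D3(BJ)/def2-TZVP it is -33.7 kcal/mol: a shift of -0.9 kcal/mol. For this class (319 counted steps), the same change of level shifts the reaction energy by -0.9 kcal/mol in the median, by -1.8 kcal/mol to -0.1 kcal/mol in eight of ten; among those counted, this step lies inside that span. Given a further step of the class, the estimate of the reaction energy at B3LYP-D3(BJ)/def2-TZVP is the value at B3LYP-D3(BJ)/def2-SVP less 0.9 kcal/mol, with a margin of 0.9 kcal/mol, that span's farthest reach from its median; that margin is on the change of level alone. On this step -32.8 kcal/mol less 0.9 kcal/mol gives -33.7 kcal/mol, which is the value computed at B3LYP-D3(BJ)/def2-TZVP to the tenth.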